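The reactant `CO[NH:4][N:6]=[C:8]=O` is a short open chain. A methoxy group sits on N4, which also carries the hydrogen H4. N4 is bonded to N6, and N6 is the nitrogen of an isocyanate group whose carbon is C8, with a terminal oxygen beyond it. In the product `CO/[N:4]=[N:6]/[CH:8]=O` the hydrogen stands on C8, which has become the carbon of a formyl group, and the methoxy group is still on N4. Reading the two drawings side by side gives the list of changes. N4-H4 breaks. C8-H4 forms. N4-N6 rises to a double bond. C8-N6 drops to a single bond. The hydrogen therefore moves from one end of a three-atom unit to the other, and the reacting atoms N4, N6, C8 and H4 form a ring of four atoms at the transition state.

What would one expect from the structures alone? The forecaster reasoned that a ring of this size would leave the migrating hydrogen poorly aligned with both partners, and it reasoned that the pi system over N4, N6 and C8 would have to reorganise during the same passage. The barrier was expected to be that of a typical costly four-centre hydrogen migration. The forecaster judged the shift to be roughly thermoneutral, so it expected a transition state midway between the two ends. The forecaster argued that the bond from nitrogen to hydrogen would have to stretch considerably to bring the hydrogen within reach of C8, so it expected N4-H4 to change before C8-H4. The forecaster pictured a single passage over one saddle, and it expected no intermediate on the way.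

The path itself needs two conventions. For every energy below, the level is B3LYP-D3(BJ)/def2-SVP in the gas phase and the energies are given in electronic energy, unless something else is named; a barrier is counted from the minimum at the reactant end of the path. For the bonds, by bond order is meant the Wiberg bond order in the IAO basis, by charge the IAO charge.

The place to look on the way from the reactant end is the top of the profile, where H4 stands between N4 and C8: 45% into the stretch of the path in which the bonds change, the electronic energy at B3LYP-D3(BJ)/def2-SVP in the gas phase stands at 64.7 kcal/mol above the minimum at the reactant end of the path; C8-H4 is 1.44 Å long (bond order 0.38), N4-H4 is 1.41 Å long (0.44). On the location of the saddle point, the blind forecast that the transition state would be central holds: judged by how far the bond changes have come, the transition state is central. The height of this point is the cost of the step, which the calculation gives as a 64.7 kcal/mol barrier in electronic energy above the minimum at the reactant end of the path at B3LYP-D3(BJ)/def2-SVP in the gas phase. A single-point energy on the same geometry yields a 67.4 kcal/mol barrier in electronic energy above the minimum at the reactant end of the path at ωB97M-V/def2-TZVP//B3LYP-D3(BJ)/def2-SVP in the gas phase. Concerning the height, the blind forecast of 40.0 kcal/mol for the barrier in electronic energy above the minimum at the reactant end of the path at B3LYP-D3(BJ)/def2-SVP in the gas phase was 24.7 kcal/mol too low.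

Do the two bonds to hydrogen change one after the other? The blind forecast that N4-H4 would change before C8-H4 along the path stays open: the calculation does not settle it.

What remains is the product end of the stretch, where the question is how H4 sits relative to its old and its new partner: 98% into the stretch of the path in which the bonds change, the electronic energy at B3LYP-D3(BJ)/def2-SVP in the gas phase stands at 43.6 kcal/mol above the minimum at the reactant end of the path; C8-H4 is 1.14 Å long (bond order 0.83), N4-H4 is 1.77 Å long (0.04). With regard to the overall shape of the profile, the blind forecast that the path would run in one stage holds: the path runs in one stage.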